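Student: From the drawn structures alone, how high would you put the barrier of this methyl transfer, and what would the saddle point look like?

The forecaster thought at once of a group transfer around a ring of six reacting atoms. Let me put the reaction down, so that the labels are clear: `O=[C:7]([NH2:8])[CH3:6].NC[CH:3]=[O:4]>>O=[C:7]=[NH:8].NC[CH:3]([OH:4])[CH3:6]`. In the reactants, the methyl carbon C6 is bonded to the amide carbon C7, and H8 is bonded to the nitrogen N8. In the products, C6 is bonded to the former aldehyde carbon C3, and the former H8 is bonded to O4. Reading the two sides against each other, C3-C6 forms and O4-H8 forms, while C6-C7 breaks and N8-H8 breaks.

Here is how the forecast went. The forecaster reasoned that moving a saturated methyl carbon between two carbons would be very costly. It pictured C6 with two partial bonds at once and expected no pi system to support it. The forecaster also expected the amide to give up its stabilisation as the bond to the methyl group breaks. This reasoning is what its guess for the barrier should be traced to.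

On the hydrogen, the forecaster argued that a proton would move easily between two heteroatoms. It reasoned that O4 would become alkoxide-like as C6 attaches to C3, so that O4 would pull H8 toward itself. The forecaster thought that the nitrogen would give up its hydrogen more readily as the isocyanate character develops. It therefore expected H8 to be largely transferred at the transition state, with a short contact to O4 and a stretched one to N8. The forecaster judged that the transition state would be late.

The RGD1 data set reports no path followed from this saddle point at a DFT level; it assigned the saddle point to this reaction with a trained classifier. The saddle point and the energies are the set's: electronic energies at B3LYP-D3/TZVP in the gas phase, each side as the set optimised it, each molecule on its own. Ours, at B3LYP-D3(BJ)/def2-SVP on the set's geometries, are the bond orders (Wiberg, IAO basis) and the IAO charges.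

Take the hydrogen to begin with. On the oxygen side, the optimised saddle point has an O4-H8 distance of 1.31 Å at the transition state, and the forecast of 1.05 Å for O4-H8 came out 0.26 Å too short. On the nitrogen side it has an N8-H8 distance of 1.17 Å. Concerning that length: the forecast of 1.55 Å for N8-H8 came out 0.38 Å too long.

The methyl carbon sits between its two partners, with a C3-C6 distance of 2.04 Å and a C6-C7 distance of 2.18 Å. The bond orders say how much of each bond is there: the bond order of C3-C6 at the transition state, 0.53, is larger than that of O4-H8, 0.33, and the bond order of C6-C7 at the transition state, 0.33, is smaller than that of N8-H8, 0.55. Expressed as shares of the change between the two sides, C6-C7 stands at 66% of its change in bond order at the transition state, and O4-H8 stands at 38% of its change in bond order. Over all four bonds, the four forming and breaking bonds have made 49% of their change in bond order on average. As for the look of the saddle point, the blind forecast that the transition state would be late does not hold: the saddle point is central.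

Now the energies. Between the two sides the calculation finds a reaction energy of 3.9 kcal/mol. For the way back there is a reverse barrier of 68.4 kcal/mol above the separate products. In the forward direction the saddle point stands at a barrier of 72.3 kcal/mol above the separate reactants. The blind forecast of 80.0 kcal/mol for the barrier came out 7.7 kcal/mol too high.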